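The reactant `O=C[C:5]([CH2:3][CH2:6][CH:8]=[CH2:2])=[CH2:7]` carries a formyl group on C5. C5 is the inner carbon of an alkene unit whose methylene end is C7, and it is also bonded to C3. C3 is a methylene carbon joined to a second methylene carbon, C6, and C6 is joined to C8, the inner carbon of a vinyl unit that ends in C2. Among the six carbons of this array, C2, C3, C6 and C7 carry hydrogens alone, and C8 carries one hydrogen.

The reaction as drawn is `O=C[C:5]([CH2:3][CH2:6][CH:8]=[CH2:2])=[CH2:7]>>O=C[C:5](=[CH2:3])[CH2:7][CH2:2][CH:8]=[CH2:6]`. In it C2-C7 forms and C6-C3 breaks. C8-C6 rises to a double bond and C3-C5 rises to a double bond, while C2-C8 drops to a single bond and C5-C7 drops to a single bond. The product `C=CCCC(=C)C=O` is the same compound as the reactant, with the formyl group again on an inner alkene carbon, and the labels alone tell the two sides apart.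

Two paths lead across, and they make and break the same bonds. Each passes through a ring of six atoms, C2, C8, C6, C3, C5 and C7, and they differ in the shape of that ring at the saddle point: on the chair path the six atoms lie roughly as in the chair form of cyclohexane, on the boat path roughly as in its boat form.

The forecaster reasoned that the bare ends C2 and C7 would give neither shape an advantage. The forecaster thought that the formyl group on C5 would act equally on both ring shapes. The forecaster argued that the difference between the paths would come from the six-membered array itself. In the forecaster's view the two halves of the array would be staggered in the chair. The forecaster expected eclipsed central carbons C5 and C8 in the boat, with a repulsive interaction between them. The forecaster expected that the chair path would have the lower barrier, and it guessed a size for the gap.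

Throughout, the level is ωB97M-V/def2-TZVP//B3LYP-D3(BJ)/def2-SVP in the gas phase and the energies are given in electronic energy, unless something else is named; a barrier is counted from the reactant at its lowest located minimum. Concerning the two barriers, the blind forecast that the chair path would have the lower barrier holds: the barrier in electronic energy above the reactant at its lowest located minimum at ωB97M-V/def2-TZVP//B3LYP-D3(BJ)/def2-SVP in the gas phase on the chair path, 33.5 kcal/mol, is lower than that on the boat path, 45.4 kcal/mol. The blind forecast of 6.0 kcal/mol for the gap by which the chair path would lie below the other, both barriers taken in electronic energy above the reactant at its lowest located minimum at ωB97M-V/def2-TZVP//B3LYP-D3(BJ)/def2-SVP in the gas phase, came out 5.9 kcal/mol too small.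

Side by side, the barrier in electronic energy above the reactant at its lowest located minimum at ωB97M-V/def2-TZVP//B3LYP-D3(BJ)/def2-SVP in the gas phase of the boat path lies 11.9 kcal/mol above that of the chair path, and the chair path is favoured over the boat path, of the paths computed. The two sides of the reaction are one compound, and the reaction energy in electronic energy between the separate, relaxed molecules of the two sides at ωB97M-V/def2-TZVP//B3LYP-D3(BJ)/def2-SVP in the gas phase on the chair path, 0.0 kcal/mol, and that on the boat path, 0.0 kcal/mol, are about the same. A second pair of barriers can stand beside these. In the calculation, the barrier in electronic energy above the reactant at its lowest located minimum at B3LYP-D3(BJ)/def2-SVP in the gas phase on the chair path, 27.9 kcal/mol, is lower than that on the boat path, 39.2 kcal/mol.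

What remains is a question about the bonds in the ring. Here by bond order is meant the Wiberg bond order in the IAO basis, at B3LYP-D3(BJ)/def2-SVP. Where does each saddle point stand along its path? The transition state is central in both paths. The two changing bonds can be pooled into one figure: the mean share of their change in bond order that the two forming and breaking bonds have made at the chair transition state, 53%, and that at the boat transition state, 52%, are about the same. The next question concerns each bond on its own. Looking at the chair path, C2-C7 has covered 71% of the way to its product bond order at the chair transition state, and C6-C3 has covered 34% of the way to its product bond order. At the chair transition state, C2-C7 is further along than C6-C3. The forming bond can now be read across the pair: the share of its change in bond order that C2-C7 has made at the boat transition state, 47%, is smaller than that at the chair transition state, 71%. For the breaking bond, the share of its change in bond order that C6-C3 has made at the boat transition state, 56%, is larger than that at the chair transition state, 34%. One measure remains, and the synchronicity at the boat transition state, 0.91, is larger than that at the chair transition state, 0.64.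

Does the barrier go along with the share of its change in bond order that C6-C3 has made?

In this pair the lower barrier in electronic energy above the reactant at its lowest located minimum at ωB97M-V/def2-TZVP//B3LYP-D3(BJ)/def2-SVP in the gas phase goes with the smaller share of its change in bond order that C6-C3 has made at the transition state.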